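Student: How close can one come to the transition state of this rearrangement from the drawn structures alone?

Start with what the forecaster could see, and what not. It had the two structures, the list of bonds that change, and the method to be used; it had no energy, no length and no bond order from the calculation. The reactant is `[H]/[N:2]=[C:8](\C)[CH:1]([NH2:3])[CH2:9]C` and the product is `[H]/[N:3]=[CH:1]/[C:8](C)([NH2:2])[CH2:9]C`. In the reactant C8 is an imine carbon with a methyl group and a double bond to N2, while its neighbour C1 carries the amino nitrogen N3 and the ethyl group, joined through C9. In the product C1 has the double bond to N3, and C8 carries the methyl group, the ethyl group and the amino nitrogen N2. The ethyl carbon moves over: C9-C1 breaks and C8-C9 forms. The hydrogen H3 changes nitrogens as well: N3-H3 breaks and N2-H3 forms.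

Now the reasoning toward the guesses. The forecaster pictured the ethyl carbon bridging C1 and C8 while H3 bridges the two nitrogens. It reasoned that an alkyl shift on a neutral skeleton should be costly, since no cationic centre or strong donor would support the bridged carbon. The forecaster argued that the two substituents would help only slightly. On the energy balance, the forecaster judged the two imines to be close in energy, so it expected a step near thermoneutral with a central transition state. From that the forecaster inferred that C9-C1 should be stretched to a bridging length. It also expected H3 to be roughly shared between N3 and N2.

Let us go through what the calculation has for each of these, beginning with geometry. At the saddle point the reacting atoms form a ring of six atoms. Take the carbon-carbon bond that is given up. The optimised reactant has a C9-C1 distance of 1.55 Å at the reactant end of the path, and the saddle point has a C9-C1 distance of 1.90 Å at the transition state. The forecast of 2.05 Å for C9-C1 came out 0.15 Å too long, which counts as a hit. The partner bond on the other carbon appears with a C8-C9 distance of 2.30 Å, against a C8-C9 distance of 1.56 Å at the product end of the path.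

Next the hydrogen. It starts with an N3-H3 distance of 1.02 Å at the reactant end of the path, and the saddle point shows an N3-H3 distance of 1.76 Å at the transition state. For this bond, the forecast of 1.30 Å for N3-H3 came out 0.46 Å too short. On the receiving side the computed structure has an N2-H3 distance of 1.06 Å, to be set beside an N2-H3 distance of 1.02 Å at the product end of the path.

Lengths tell where the atoms are; how far has each bond changed? A word on terms: by bond order is meant the Wiberg bond order in the IAO basis, by charge the IAO charge, at B3LYP-D3(BJ)/def2-SVP. For the hydrogen, N3-H3 stands at 85% of its change in bond order at the transition state, and N2-H3 stands at 81% of its change in bond order. For the migrating carbon, C9-C1 stands at 47% of its change in bond order, and C8-C9 stands at 23% of its change in bond order. The two carbon-nitrogen bonds show a C1-N3 bond order of 1.41 and a C8-N2 bond order of 1.48. As for the sequence, along the path N3-H3 and N2-H3 change together, and along the path C8-C9 lags behind C9-C1. In the calculation the path has a single stage. Over all four bonds, on average the four forming and breaking bonds stand at 59% of their change in bond order at the transition state. As to where the saddle point lies between the two ends, the blind forecast that the transition state would be central holds: the transition state is central.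

That leaves the energies, and they need a convention: what follows is electronic energy at ωB97M-V/def2-TZVP on geometries from B3LYP-D3(BJ)/def2-SVP in the gas phase wherever nothing else is named, with each barrier counted from the minimum at the reactant end of the path. The two minima are separated by a reaction energy of 2.3 kcal/mol in electronic energy between the minima at the two ends of the path at ωB97M-V/def2-TZVP//B3LYP-D3(BJ)/def2-SVP in the gas phase. The climb to the saddle point comes out as a barrier of 54.9 kcal/mol in electronic energy above the minimum at the reactant end of the path at ωB97M-V/def2-TZVP//B3LYP-D3(BJ)/def2-SVP in the gas phase. The blind forecast of 52.0 kcal/mol for the barrier in electronic energy above the minimum at the reactant end of the path at ωB97M-V/def2-TZVP//B3LYP-D3(BJ)/def2-SVP in the gas phase came out 2.9 kcal/mol too low.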